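The forecaster could see the structures, the bonds that change, the level and the medium. It could see no number of the calculation: no length, no energy, no charge. I begin at the same place, with the reaction as drawn: `C[CH:8]1[N:5](O)[CH2:6][CH2:3]1>>C/[CH:8]=[N:5]\O.[CH2:6]=[CH2:3]`.

I read the drawing slowly. The reactant has a ring of four atoms: C8, N5, C6 and C3. C8 carries the methyl group. N5 carries the hydroxyl group. C8 is joined to N5 and to C3. C6 is joined to N5 and to C3. Now the changes. C8-C3 breaks. C6-N5 breaks. C6-C3 rises to a double bond. C8-N5 rises to a double bond. No bond forms between atoms that were apart, so the ring splits into two fragments. That much is certain from the structures alone.

Now the forecaster's line of thought. The forecaster reasoned that both breaking bonds must stretch substantially before the new double bonds give much back. It thought that the orbital symmetry of a four-centre arrangement was unfavourable. The forecaster concluded that the fragmentation should be costly. It expected the hydroxyl group on N5 and the methyl group on C8 to temper that cost somewhat. The forecaster judged C6-N5 to be the weaker of the two breaking bonds. It expected that bond to be the longer one at the transition state. C8-C3 should stay partly intact and be the shorter of the two. The forecaster pictured both bonds stretched and neither gone. It concluded that the transition state should be central.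

I turn to the calculation, one item at a time. The optimised saddle point has a single imaginary frequency of 1369i cm-1. The path runs in one stage. The motion in that mode involves both breaking bonds. Of the stretching of the two breaking bonds in the imaginary mode, C8-C3 makes up 59%.

Lengths are the plainest thing to check, so I take them now. For the carbon-carbon bond of the ring I read C8-C3 at 1.55 Å at the reactant end of the path and C8-C3 at 2.10 Å at the transition state. The forecast of 2.05 Å for C8-C3 is 0.05 Å shorter than the calculated value and counts as a hit. That item is settled.

Then the carbon-nitrogen bond. Here I read C6-N5 at 1.47 Å at the reactant end of the path and C6-N5 at 2.02 Å at the transition state. The forecast of 2.15 Å for C6-N5 is 0.13 Å longer than the calculated value and counts as a hit. Settled too. But the guess that C6-N5 would be the longer breaking bond at the transition state does not hold: C8-C3 is the longer.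

Distances alone leave me short of the electrons, so I need a second measure. Bond orders are Wiberg bond orders in the IAO basis and charges are IAO charges, at B3LYP-D3(BJ)/def2-SVP. I commit to the two breaking bonds. The bond order of C8-C3 at the transition state, 0.33, and that of C6-N5, 0.34, are about the same. The two remaining ring bonds show a bond order of 1.24 for C6-C3 at the transition state and a bond order of 1.24 for C8-N5. Now I can place the saddle point along the path. The two breaking bonds have made 66% of their change in bond order on average. C8-C3 and C6-N5 are about equally far along at the transition state. The blind forecast that the transition state would be central does not hold: the transition state is late.

Charges come after that, and I keep each atom's two values side by side. On the first ring carbon I find -0.26 e on C3 at the reactant end of the path and -0.48 e on C3 at the transition state. Its neighbour in the new double bond has -0.13 e on C6 at the reactant end of the path and -0.05 e on C6 at the transition state. The nitrogen has -0.13 e on N5 at the reactant end of the path and -0.29 e on N5 at the transition state. The methyl-bearing carbon has 0.01 e on C8 at the reactant end of the path and 0.17 e on C8 at the transition state.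

One question remains: the energy. Barriers are counted from the minimum at the reactant end of the path; unless something else is named they are given in electronic energy, in the gas phase, at ωB97M-V/def2-TZVP//B3LYP-D3(BJ)/def2-SVP. Between the two ends, the calculation gives a reaction energy in electronic energy between the minima at the two ends of the path at ωB97M-V/def2-TZVP//B3LYP-D3(BJ)/def2-SVP in the gas phase that comes to 8.5 kcal/mol. The climb to the saddle point comes out as a barrier of 81.4 kcal/mol in electronic energy above the minimum at the reactant end of the path at ωB97M-V/def2-TZVP//B3LYP-D3(BJ)/def2-SVP in the gas phase. The blind forecast of 52.0 kcal/mol for the barrier in electronic energy above the minimum at the reactant end of the path at ωB97M-V/def2-TZVP//B3LYP-D3(BJ)/def2-SVP in the gas phase lies 29.4 kcal/mol under the calculated value.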